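Student: In `O=c1o[cH:8][cH:1][cH:2][c:4]1C(F)(F)F.C[C:7]#[C:6]C=O>>C[C:7]1=[C:6](C=O)[C@@:4]2(C(F)(F)F)C(=O)O[C@@H:8]1[CH:1]=[CH:2]2`, which bonds have to be made and which broken?

Tutor: Two bonds have to be made, C4-C6 and C8-C7, and no bond has to be broken outright. As drawn, from left to right, this step is a Diels-Alder reaction of a 2-pyrone with an alkyne. Start with the pyrone, `O=c1o[cH:8][cH:1][cH:2][c:4]1C(F)(F)F`. It is a six-membered ring of five carbons and one oxygen; the ring oxygen is joined to C8 and to the carbonyl carbon, and that carbonyl carbon is joined to C4. Write the ring with double bonds at C4-C2 and C1-C8, and a single bond at C2-C1. C8, C1 and C2 each carry a hydrogen, and C4 carries the trifluoromethyl group. In the alkyne, `C[C:7]#[C:6]C=O`, C7 carries a methyl group and C6 an aldehyde group. Now the changes of bond order: C4-C2 drops to a single bond, C1-C8 drops to a single bond, and C2-C1 rises to a double bond. C6-C7 is a triple bond in the alkyne and a double bond in the product, `C[C:7]1=[C:6](C=O)[C@:4]2(C(F)(F)F)[CH:2]=[CH:1][C@H:8]1OC2=O`. In that product C4 has four carbon neighbours: C2, C6, the carbonyl carbon and the carbon of the trifluoromethyl group. C8 has C1, C7, the ring oxygen and its hydrogen as neighbours. These two atoms are the bridgeheads of a bicycle with three two-atom bridges: C2 and C1, C6 and C7, and the carbonyl carbon with the ring oxygen.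

Every barrier is taken from the separated molecules; one level serves throughout, B3LYP-D3(BJ)/def2-SVP, and the energies are electronic; the geometries are those optimised in the gas phase, and a solvent model enters by single-point energies on them. This step has a barrier of 19.6 kcal/mol in the gas phase and one of 20.2 kcal/mol in a conductor-like polarizable continuum model of acetonitrile; that makes a shift of +0.6 kcal/mol. Among the steps counted for the class, 389 in all, the same change of medium shifts the barrier by +1.3 kcal/mol in the median, and by +0.4 kcal/mol to +2.2 kcal/mol in eight of ten; this step belongs to those counted and lies within that span. If a further step of this class is in question, add 1.3 kcal/mol to its barrier in the gas phase to estimate the one in the conductor-like model of acetonitrile, the margin being 0.9 kcal/mol, the span's greatest distance from the median; such a margin leaves the continuum model's own error aside; the margin of this class is larger than half of its median shift (0.9 kcal/mol against 1.3 kcal/mol): in eight of ten counted steps the barrier shifts the same way, by +0.4 kcal/mol at one end and +2.2 kcal/mol at the other. Taking this step as the case, 19.6 kcal/mol plus 1.3 kcal/mol is 20.9 kcal/mol; in the conductor-like model of acetonitrile the calculation finds 20.2 kcal/mol, a distance of 0.7 kcal/mol, inside the margin; the barrier in the gas phase, left as it is, lies 0.6 kcal/mol from the value computed in the conductor-like model of acetonitrile: nearer than the rule's estimate.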